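Which groups sit on or next to the reacting atoms in `Cl[C:3]#[N+:1][O-:7].O=C1C=C(F)C(=O)[CH:2]=[CH:5]1>>O=C1C=C(F)C(=O)[C@@H:2]2[C:3](Cl)=[N:1][O:7][C@H:5]12`? In one partner, `[O-:7][N+:1]#[C:3]Cl`, C3 carries a chlorine atom and is triply bonded to N1, and N1 is bonded to O7. N1 bears a formal plus charge and O7 a formal minus charge. In the other partner, `O=C1[CH:5]=[CH:2]C(=O)C(F)=C1`, C2 and C5 are joined by a ring double bond. Each of them carries one hydrogen atom and is bonded to a ring carbonyl carbon.

Where does the fluorine stand? It stands on the ring's other double bond, and neither C2 nor C5 carries it. The carbonyl carbon next to C2 is bonded to the fluorine-bearing carbon. The carbonyl carbon next to C5 is bonded to a carbon that carries hydrogen, and the two ends of the reacting double bond differ in this way.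

Which atom of the chlorine-bearing partner joins which ring carbon? The product as drawn, `O=C1C(F)=CC(=O)[C@H:5]2[O:7][N:1]=[C:3](Cl)[C@@H:2]12`, has C3 bonded to C2 and O7 bonded to C5.

Which bonds change? C3-C2 and O7-C5 form in the same step, and C2-C5 drops to a single bond. C3-N1, triple as drawn in the reactant, is drawn as a double bond in the product, and the chlorine atom remains on C3. N1 and O7 bear no formal charge in the product. The fluorine-bearing double bond and both carbonyl groups are drawn unchanged.

What does the product look like? A five-membered ring of C2, C3, N1, O7 and C5 shares one edge with the six-membered ring.

What shape do the reacting atoms take at the saddle point? At the transition state they form a ring of five atoms. How high does that saddle point lie?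

Energies are electronic, at B3LYP-D3(BJ)/def2-SVP; the barrier is counted from the complex of the two partners; each number in a solvent rests on single points at the gas-phase geometries and is set against the gas phase; 0.5 kcal/mol or less counts as about the same. For the closing of this ring the calculation finds a barrier of 8.9 kcal/mol in the gas phase.

In the conductor-like model acetonitrile raises the barrier by 0.2 kcal/mol and toluene raises it by 0.1 kcal/mol: both count as about the same as in the gas phase. In SMD acetonitrile raises the barrier by 0.1 kcal/mol and toluene raises it by 0.3 kcal/mol: both count as about the same as in the gas phase. For each solvent the two continuum models, the conductor-like one and SMD, give barriers within 0.5 kcal/mol of each other.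

Charges are IAO charges. The labelled atoms are C3, N1 and O7 of the chlorine-bearing partner and C2 and C5 of the ring, and at them C3-C2 and O7-C5 form, C2-C5 drops to a single bond, and C3-N1 goes from triple to double as drawn. At the transition state the labelled atoms bear 0.20 e less charge, signs aside, than at the reactant end of the path. Take 100 steps computed alike whose labelled atoms bear over 0.10 e less charge, signs aside, at the transition state: acetonitrile in the conductor-like model lowers the barrier in 31 of them, leaves it about the same in 36 and raises it in 33; this step is among the 36 with about the same barrier; in SMD acetonitrile leaves this step's barrier about the same.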